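In the reaction as drawn, `COCc1cccc([C:8]#[N+:3][S-:6])c1.Cl[C:4]#[CH:7]>>COCc1cccc(-[c:8]2[n:3][s:6][cH:7][c:4]2Cl)c1`, a benzene ring sits on C8 of the nitrile sulfide, with a methoxymethyl group meta to C8, while the alkyne has chlorine on C4 and hydrogen on C7. The step drawn here, read from left to right, is a 1,3-dipolar cycloaddition of a nitrile sulfide to an alkyne. The nitrile sulfide, `COCc1cccc([C:8]#[N+:3][S-:6])c1`, ends in a chain of three atoms: C8 is triply bonded to N3, which bears the positive formal charge, and S6, bonded to N3 alone, bears the negative one. In the alkyne, `[CH:7]#[C:4]Cl`, C4 and C7 are joined by a triple bond. Two new bonds form. The new C8-C4 bond links the carbon that bears the benzene ring to the carbon that bears chlorine, and the new S6-C7 bond links sulfur to the carbon that bears hydrogen. The product, `COCc1cccc(-[c:8]2[n:3][s:6][cH:7][c:4]2Cl)c1`, holds a five-membered ring of one sulfur, one nitrogen and three carbons, with nitrogen and sulfur as neighbours. The triple bond C8-N3 of the nitrile sulfide is drawn as a ring bond of the product, as is the triple bond C4-C7 of the alkyne. The product bears no formal charge on N3 or S6. Barriers are heights above the separated molecules; a solvent model enters by single points alone, on the geometries optimised in the gas phase; one level serves throughout, B3LYP-D3(BJ)/def2-SVP, and the energies are electronic. For this step a barrier of 7.7 kcal/mol in the gas phase stands beside one of 10.1 kcal/mol in a conductor-like polarizable continuum model of acetonitrile; the shift with the change of medium is +2.4 kcal/mol. With 413 steps of this class counted, a median shift of +2.5 kcal/mol is found, and a span of +1.9 kcal/mol to +3.8 kcal/mol for eight of ten; this step, itself counted, lies within that span. As for a further step of this class, the class's rule gives that step's barrier in the conductor-like model of acetonitrile as the one in the gas phase plus 2.5 kcal/mol, the margin being 1.3 kcal/mol, the span's greatest distance from the median; such a margin leaves the continuum model's own error aside; more than half of the median shift is margin here (1.3 kcal/mol of 2.5 kcal/mol): the direction carries to a further step, the size much less so. With this step's own numbers the rule reads 7.7 kcal/mol plus 2.5 kcal/mol, or 10.2 kcal/mol; in the conductor-like model of acetonitrile the calculation finds 10.1 kcal/mol, a distance of 0.1 kcal/mol, inside the margin; with nothing added the gap would be 2.4 kcal/mol.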